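Question: for the step `C[N-:8][N+:1]#[C:5]c1ccccc1F.FC(F)(F)[C:3]#[N:2]>>C[n:8]1[n:1][c:5](-c2ccccc2F)[n:2][c:3]1C(F)(F)F`, which bonds change, what does the transition state look like, and how high is the barrier?

C5-N2 and N8-C3 have to form, and no bond has to break outright. C5-N1 and N2-C3 are drawn triple on the left and stand in a ring on the right, and the atoms of each pair stay joined. The step drawn here, read from left to right, is a 1,3-dipolar cycloaddition of a nitrile imine to a cyano group. Partner A is `C[N-:8][N+:1]#[C:5]c1ccccc1F`, which bears N1, C5 and N8, and partner B is `[N:2]#[C:3]C(F)(F)F`, which bears N2 and C3. Partner A carries a methyl group on N8 and a fluorophenyl ring on C5, with the fluorine next to the carbon attached to C5. Partner B carries a trifluoromethyl group on C3. C5 and N8 are the two ends of partner A, both joined to N1, and N2 and C3 are the two ends of partner B. The product is a ring of five atoms, three nitrogens and two carbons.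

How long are the forming bonds at the saddle point? The optimised structure has 2.38 Å for C5-N2 and 2.14 Å for N8-C3 at the transition state. The finished ring has C5-N2 at 1.37 Å at the product end of the path and N8-C3 at 1.36 Å. The charges are IAO charges and the bond orders are of Wiberg's kind, in the IAO basis, at B3LYP-D3(BJ)/def2-SVP. How far has each forming bond come? The saddle point carries a bond order of 0.17 for C5-N2 at the transition state and a bond order of 0.26 for N8-C3. On average the two forming bonds stand at 16% of their change in bond order, and the transition state is early. The path has a single stage.

Which partner gives up charge on the way to this point? Partner A has given up 0.19 e of charge at the transition state, and partner B has taken up 0.19 e of charge at the transition state.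

What does it cost to bend each partner into shape, and how strongly do the bent partners then attract? Energies enter here, and the level is ωB97M-V/def2-TZVP//B3LYP-D3(BJ)/def2-SVP in the gas phase, the energies are given in electronic energy and a barrier is counted from the complex of the two partners, unless something else is named. In the calculation, the electronic distortion energy of partner A at B3LYP-D3(BJ)/def2-SVP in the gas phase, 9.6 kcal/mol, is larger than that of partner B, 6.0 kcal/mol. Set against this cost is an electronic interaction energy of -21.4 kcal/mol between the two distorted partners at the transition state at B3LYP-D3(BJ)/def2-SVP in the gas phase.

How high is the barrier, then, and where does the step end? The calculation gives a 5.0 kcal/mol barrier at ωB97M-V/def2-TZVP//B3LYP-D3(BJ)/def2-SVP in the gas phase, in electronic energy, above the complex of the two partners. The whole step comes to a -89.9 kcal/mol reaction energy at ωB97M-V/def2-TZVP//B3LYP-D3(BJ)/def2-SVP in the gas phase, in electronic energy, between the minima at the two ends of the path.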